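The forecaster in this case saw the drawn structures, the bonds that change, the level of theory and the medium. It saw no energy, no length and no charge. The reaction as drawn is `N#CC[C:1](CC#N)=[S:7].Clc1ccc([C:3](=[O:6])[O:2][OH:4])cc1>>N#CC[C:1](CC#N)=[S:7]=[O:4].Clc1ccc([C:3]([OH:6])=[O:2])cc1`. The step drawn here, read from left to right, is an oxidation of a thiocarbonyl compound at sulfur to a sulfine (a thiocarbonyl oxide) by a peracid. Partner A is `N#CC[C:1](=[S:7])CC#N`, which bears C1 and S7, and partner B is `[O:6]=[C:3]([O:2][OH:4])c1ccc(Cl)cc1`, which bears O2, C3, O4, O6 and H4.

The structures can be read directly. In partner A, S7 is doubly bonded to C1, and C1 carries two methylene groups, each ending in a cyano group. In partner B, C3 bears a chlorinated benzene ring, a double bond to O6 and a single bond to O2. O2 is joined to O4, and O4 bears H4. Two bonds form, S7-O4 and H4-O6, and two break, O4-H4 and O4-O2. On the product side, O2-C3 rises to a double bond and C3-O6 drops to a single bond.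

The forecaster reasoned that S7 should attack O4 along the axis of the O4-O2 bond. It pictured H4 moving from O4 onto O6 in the same motion. The forecaster expected the cyano groups to make S7 somewhat less nucleophilic and so to raise the barrier a little. It expected the chlorine to lower the barrier slightly. The forecaster judged that sulfur to be a soft, strongly nucleophilic centre all the same. It reasoned that the free-energy cost should lie mainly in bringing two molecules together and freezing the cyclic arrangement. The forecaster concluded with a single figure for that barrier. It reasoned that a good nucleophile and a weak oxygen-oxygen bond should place the transition state early on the path. It expected H4 to be still mostly bonded to O4 and only beginning to lean toward O6. The forecaster concluded with one length for each of those two contacts.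

Now to the calculation, beginning with the oxygen that carries the hydrogen. The path opens with an O4-H4 distance of 0.99 Å at the reactant end of the path, and the saddle point has an O4-H4 distance of 1.02 Å at the transition state. The forecast of 1.02 Å for O4-H4 is exactly the calculated value and counts as a hit. On the other side of the hydrogen, the optimised structure has an H4-O6 distance of 1.60 Å. The forecast of 1.65 Å for H4-O6 is 0.05 Å longer than the calculated value and counts as a hit.

The two heavier contacts come next. Around the transferring oxygen the structure shows an S7-O4 distance of 2.11 Å and an O4-O2 distance of 1.84 Å. The two ends of the path supply the reference points, with an O4-O2 distance of 1.43 Å at the reactant end of the path and an S7-O4 distance of 1.52 Å at the product end of the path.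

Lengths alone leave open how far each bond has travelled, and bond orders address that question. Charges are IAO charges and bond orders are Wiberg bond orders in the IAO basis, at B3LYP-D3(BJ)/def2-SVP. In these terms, the bond order of S7-O4 at the transition state, 0.48, is larger than that of H4-O6, 0.17. Within the peracid, the bond order of O4-H4 at the transition state, 0.69, is larger than that of O4-O2, 0.50. For the two bonds at the heavy atoms, S7-O4 stands at 40% of its change in bond order at the transition state and O4-O2 stands at 49% of its change in bond order. For the two bonds at the hydrogen, H4-O6 stands at 16% of its change in bond order and O4-H4 stands at 12% of its change in bond order. The four forming and breaking bonds have made 29% of their change in bond order on average. The blind forecast that the transition state would be early holds: this is an early transition state.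

Charge gives a further view of the same structure. Between the partners, partner A has given up 0.41 e of charge at the transition state and partner B has taken up 0.41 e of charge at the transition state. At the sulfur end the calculation has 0.02 e on S7 at the reactant end of the path and 0.33 e on S7 at the transition state. At the departing oxygen it has -0.16 e on O2 at the reactant end of the path and -0.35 e on O2 at the transition state. For the frontier orbitals, the gap from the HOMO of partner A to the LUMO of partner B at B3LYP-D3(BJ)/def2-SVP, 5.0 eV, is larger than the gap from the HOMO of partner B to the LUMO of partner A at B3LYP-D3(BJ)/def2-SVP, 4.1 eV.

That leaves the energies. Unless something else is named, an energy here is a free energy (harmonic, 1 atm) at ωB97M-V/def2-TZVP on geometries from B3LYP-D3(BJ)/def2-SVP in the gas phase, and a barrier is counted from the separated molecules. The whole step comes with a reaction energy in free energy (harmonic, 1 atm) between the separate, relaxed molecules of the two sides at ωB97M-V/def2-TZVP//B3LYP-D3(BJ)/def2-SVP in the gas phase that comes to -50.4 kcal/mol. Reaching the saddle point requires the partners to deform, and the electronic distortion energy of partner B at B3LYP-D3(BJ)/def2-SVP in the gas phase, 27.3 kcal/mol, is larger than that of partner A, 0.7 kcal/mol. Against this deformation stands an electronic interaction energy of -19.4 kcal/mol between the two distorted partners at the transition state at B3LYP-D3(BJ)/def2-SVP in the gas phase. The 0.7 kcal/mol of electronic energy to distort partner A, the 27.3 kcal/mol of electronic energy to distort partner B and the electronic interaction energy of -19.4 kcal/mol between them add up to the barrier of 8.6 kcal/mol in electronic energy above the separated molecules at B3LYP-D3(BJ)/def2-SVP in the gas phase. The height of the climb in the convention stated above is a barrier in free energy (harmonic, 1 atm) above the separated molecules at ωB97M-V/def2-TZVP//B3LYP-D3(BJ)/def2-SVP in the gas phase that comes to 29.9 kcal/mol. The blind forecast of 19.0 kcal/mol for the barrier in free energy (harmonic, 1 atm) above the separated molecules at ωB97M-V/def2-TZVP//B3LYP-D3(BJ)/def2-SVP in the gas phase lies 10.9 kcal/mol under the calculated value.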